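`CC[S@:2](=O)[O:5][CH2:1][C:3]#[C:7]c1ccc(Br)cc1`

In the starting material the sulfur atom S2 carries an ethyl group and a doubly bonded oxygen, and its third neighbour is O5. O5 links S2 to the methylene carbon C1. C1 is attached to C3, and C3 is triply bonded to C7, which bears a bromine-substituted phenyl ring. The step as drawn is `CC[S@:2](=O)[O:5][CH2:1][C:3]#[C:7]c1ccc(Br)cc1>>CC[S:2](=O)(=[O:5])[C:7](c1ccc(Br)cc1)=[C:3]=[CH2:1]`.

The step drawn here, read from left to right, is a [2,3] rearrangement of a propargyl sulfinate to an allenyl sulfone.

Read from the two structures, C7-S2 is the new bond and C1-O5 is lost. C3-C1 rises to a double bond, and O5-S2 rises to a double bond as well. C7-C3, triple in the reactant, is a double bond in the product. Sulfur then holds two doubly bonded oxygens, and the chain C7, C3, C1 ends in a methylene group. At the saddle point the reacting atoms S2, O5, C1, C3 and C7 form a ring of five atoms.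

The saddle point and the minima on both sides were optimised at B3LYP-D3(BJ)/def2-SVP, and every other level in this discussion is a single point on those structures. How high does the saddle point stand above the reactant, and how far does that number differ from one level to another? What sign does the reaction energy take at each level?

Here the level is B3LYP-D3(BJ)/def2-SVP in the gas phase, energies are told in electronic energy and a barrier is measured from the reactant at its lowest located minimum, save where something else is named. Two other levels stand beside this reference. The first keeps the functional and changes the basis set. With B3LYP-D3(BJ)/def2-SVP as the reference, B3LYP-D3(BJ)/def2-TZVP//B3LYP-D3(BJ)/def2-SVP gives a barrier, counted from the reactant at its lowest located minimum, that is 5.4 kcal/mol lower, in electronic energy in the gas phase. The second keeps that basis set and changes the functional. With B3LYP-D3(BJ)/def2-SVP as the reference, ωB97X-D/def2-TZVP//B3LYP-D3(BJ)/def2-SVP gives a barrier, counted from the reactant at its lowest located minimum, that is 4.5 kcal/mol lower, in electronic energy in the gas phase. As for the barriers themselves, keeping the structures of the saddle point and of the minima on both sides as B3LYP-D3(BJ)/def2-SVP gave them, the barrier in electronic energy above the reactant at its lowest located minimum in the gas phase is 32.8 kcal/mol at B3LYP-D3(BJ)/def2-SVP, 27.4 kcal/mol at B3LYP-D3(BJ)/def2-TZVP and 28.3 kcal/mol at ωB97X-D/def2-TZVP.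

Now the energy of the whole step, product against reactant. The geometry's own level gives a reaction energy that comes to 0.9 kcal/mol between the reactant and the product, each at its lowest located minimum, in electronic energy at B3LYP-D3(BJ)/def2-SVP in the gas phase. Next comes a reaction energy that comes to -12.4 kcal/mol between the reactant and the product, each at its lowest located minimum, in electronic energy at B3LYP-D3(BJ)/def2-TZVP//B3LYP-D3(BJ)/def2-SVP in the gas phase. The remaining entry is a reaction energy that comes to -12.7 kcal/mol between the reactant and the product, each at its lowest located minimum, in electronic energy at ωB97X-D/def2-TZVP//B3LYP-D3(BJ)/def2-SVP in the gas phase.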